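I start from the drawing: `Cl[C:2]#[N+:9][N-:1]c1ccccc1.Brc1ccc([C:6]#[CH:5])cc1>>Cl[c:2]1[n:9][n:1](-c2ccccc2)[c:6](-c2ccc(Br)cc2)[cH:5]1`. C2 carries a chlorine. N1 carries a phenyl ring. N9 sits between them, bonded to both, with C2 triply bonded to it. N9 bears the formal positive charge and N1 the formal negative charge. On the other molecule, C6 carries a bromophenyl ring and C5 carries a hydrogen.

As drawn, from left to right, this step is a 1,3-dipolar cycloaddition of a nitrile imine to an alkyne.

Partner A is `Cl[C:2]#[N+:9][N-:1]c1ccccc1`, which bears N1, C2 and N9, and partner B is `[CH:5]#[C:6]c1ccc(Br)cc1`, which bears C5 and C6. C5 and C6 share a triple bond. Now I count what must change. Two bonds form: C2-C5 and N1-C6. The drawing shows no bond that breaks. The product holds a five-membered ring of C2, N9, N1, C6 and C5. The chlorine stays on C2, the phenyl on N1, the bromophenyl on C6.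

Now I ask what one would expect from these structures. The forecaster reasoned that the chlorine on C2 would drain electron density from the dipole. It reasoned that the dipole would act mainly as the acceptor and the alkyne as the donor. The forecaster argued that the largest coefficients should sit on C2 and C5. It concluded that C2-C5 would carry the early bonding and be further along than N1-C6. It expected a clearly shorter C2-C5 at the transition state. It expected N1-C6 to stay longer and largely unformed there because N1 would be a softer centre carrying the phenyl group. For the barrier, the forecaster reasoned that the dipole would be reactive. It judged that the bromophenyl group would offer no strong activation. It expected the lost freedom of motion to add an entropic cost. From these points the forecaster inferred a figure for the barrier.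

I leave the forecast there and go to the saddle point. How long are the forming bonds? The optimised structure has C2-C5 at 2.30 Å and N1-C6 at 2.80 Å at the transition state. The forecast of 2.15 Å for C2-C5 came out 0.15 Å too short, which counts as a hit. The forecast of 2.45 Å for N1-C6 came out 0.35 Å too short. For scale, the closed ring has a C2-C5 distance of 1.41 Å at the product end of the path and an N1-C6 distance of 1.38 Å.

A note on the measure I use next: the bond orders are of Wiberg's kind, in the IAO basis, at B3LYP-D3(BJ)/def2-SVP. How far has each bond come? C2-C5 stands at 16% of its change in bond order at the transition state, and N1-C6 stands at 7% of its change in bond order. Along the path C2-C5 changes before N1-C6. The blind forecast that C2-C5 would be further along than N1-C6 at the transition state has the numbers leaning in its favour: they put C2-C5 ahead, though not by enough on every measure for a firm call.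

How does the whole path run? The path runs in one stage, and the transition state is early. The motion across the saddle point comes with a single imaginary frequency of 266i cm-1. Of the stretching of the two forming bonds in the imaginary mode, C2-C5 makes up 79%.

Now I turn to energy. Unless the sentence names something else, read every energy as free energy (low modes after Grimme, 1 M) at M06-2X/def2-TZVP on geometries from B3LYP-D3(BJ)/def2-SVP in the gas phase and every barrier as measured from the complex of the two partners. What does it cost to bend each partner into shape? The electronic distortion energy of partner A at B3LYP-D3(BJ)/def2-SVP in the gas phase, 6.1 kcal/mol, is larger than that of partner B, 3.0 kcal/mol. The contact of the bent partners brings an electronic interaction energy of -12.6 kcal/mol between the two distorted partners at the transition state at B3LYP-D3(BJ)/def2-SVP in the gas phase.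

How high is the step? The calculation gives an 11.0 kcal/mol barrier in free energy (low modes after Grimme, 1 M) above the complex of the two partners at M06-2X/def2-TZVP//B3LYP-D3(BJ)/def2-SVP in the gas phase. The blind forecast of 21.0 kcal/mol for the barrier in free energy (low modes after Grimme, 1 M) above the complex of the two partners at M06-2X/def2-TZVP//B3LYP-D3(BJ)/def2-SVP in the gas phase came out 10.0 kcal/mol too high.

Where does the step end? The path closes with a reaction energy that comes to -97.8 kcal/mol in free energy (low modes after Grimme, 1 M) between the minima at the two ends of the path at M06-2X/def2-TZVP//B3LYP-D3(BJ)/def2-SVP in the gas phase.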